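`C/[N:1]=[C:5](\O)C[NH:3][CH3:6]`

Four atoms carry every change in this step: N1, C5, N3 and C6, and at the saddle point they form a ring of four. In the reactant `C/[N:1]=[C:5](\O)C[NH:3][CH3:6]`, N1 is doubly bonded to C5, C5 bears a hydroxyl group and a methylene group, and that methylene group leads on to N3, which holds the methyl carbon C6.

What must happen to reach `C[N:1]([C@:5]1(O)C[NH:3]1)[CH3:6]`? N3-C5 forms, and with the methylene carbon between these two atoms a ring of three atoms is drawn in the product. C6-N3 breaks and C6-N1 forms, so the methyl group changes its nitrogen. C5-N1 drops to a single bond. The full change is `C/[N:1]=[C:5](\O)C[NH:3][CH3:6]>>C[N:1]([C@:5]1(O)C[NH:3]1)[CH3:6]`.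

How high does a methyl group have to be carried to pass from one nitrogen to the other while the small ring closes? Before any energy the convention is needed: barriers are counted from the minimum at the reactant end of the path; unless something else is named they are given in electronic energy, in the gas phase, at B3LYP-D3(BJ)/def2-SVP. The saddle point and the minima on both sides were optimised there, and every other level named below is a single point on those structures. For the climb the calculation gives an 87.5 kcal/mol barrier in electronic energy above the minimum at the reactant end of the path at B3LYP-D3(BJ)/def2-SVP in the gas phase. Across the whole step it finds a 21.1 kcal/mol reaction energy in electronic energy between the minima at the two ends of the path at B3LYP-D3(BJ)/def2-SVP in the gas phase.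

What is left when the dispersion term is taken out and the basis set is kept? The same structures then yield an 88.5 kcal/mol barrier in electronic energy above the minimum at the reactant end of the path at B3LYP/def2-SVP//B3LYP-D3(BJ)/def2-SVP in the gas phase. The two end points are separated by a 22.0 kcal/mol reaction energy in electronic energy between the minima at the two ends of the path at B3LYP/def2-SVP//B3LYP-D3(BJ)/def2-SVP in the gas phase.

What does the next level in the series say of the saddle point? Computed there is a 92.5 kcal/mol barrier in electronic energy above the minimum at the reactant end of the path at M06-2X/def2-TZVP//B3LYP-D3(BJ)/def2-SVP in the gas phase. Set against the geometry's own level, going from B3LYP-D3(BJ)/def2-SVP to M06-2X/def2-TZVP//B3LYP-D3(BJ)/def2-SVP, in electronic energy in the gas phase, raises the barrier, counted from the minimum at the reactant end of the path, by 5.1 kcal/mol. Between reactant and product stands a 16.8 kcal/mol reaction energy in electronic energy between the minima at the two ends of the path at M06-2X/def2-TZVP//B3LYP-D3(BJ)/def2-SVP in the gas phase.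

One level remains, with the same basis set as the one just named. How does the step look there? The end points differ by an 18.5 kcal/mol reaction energy in electronic energy between the minima at the two ends of the path at ωB97M-V/def2-TZVP//B3LYP-D3(BJ)/def2-SVP in the gas phase. The saddle point comes with a 91.1 kcal/mol barrier in electronic energy above the minimum at the reactant end of the path at ωB97M-V/def2-TZVP//B3LYP-D3(BJ)/def2-SVP in the gas phase. As for the shift, going from B3LYP-D3(BJ)/def2-SVP to ωB97M-V/def2-TZVP//B3LYP-D3(BJ)/def2-SVP, in electronic energy in the gas phase, raises the barrier, counted from the minimum at the reactant end of the path, by 3.7 kcal/mol.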